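Notes to self on this step: `c1ccc(Cc2c(c([nH]c(OC[CH:2]=[CH2:7])[c:3]2)=O)C#N)cc1>>c1ccc(cc1)Cc1c(C#N)c([nH]c2[c:3]1[CH2:7][CH:2]CO2)=O`. Groups first. C3 is a ring carbon with no hydrogen, and it carries the unpaired electron as drawn. One ring neighbour of C3 bears the benzyl group, and the other bears the allyloxy chain. The cyano group and the ring carbonyl sit further round the ring. C7 is the terminal methylene of the chain, doubly bonded to C2, and C2 joins the methylene on the ether oxygen. One bond forms: C7-C3. C7-C2 falls to a single bond. The product carries its open valence on C2. A new six-membered ring stands fused to the old one.

The drawing shows an attack of an aryl radical on an allyl group that makes a six-membered ring.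

The forecaster reasoned that a sigma radical on C3 would be very reactive. It reasoned that swapping a pi bond for a strong new bond should release plenty of energy. The transition state should then be early, with the forming bond long. The forecaster expected the short tether to make C7 somewhat costly to reach. The forecaster thought that freezing the rotations of the allyl chain would add to the free energy barrier.

So how long are the two bonds at the saddle point? The calculation shows C7-C3 measuring 2.39 Å at the transition state, alongside C7-C2 measuring 1.34 Å at the saddle point. The guess of 2.29 Å for C7-C3 was 0.10 Å too short. For comparison, the reactant has a C7-C2 length of 1.32 Å at the reactant end of the path. The product has a C7-C2 separation of 1.48 Å at the end of the path, with C7-C3 of length 1.51 Å at the product end.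

Now the energy: what is the barrier? Barriers count from the starting minimum, as gas-phase free energy (298 K, 1 atm, Grimme's treatment of low modes). A neural network potential named OrbMol v2 gave the geometries and energies. The climb comes out as a 5.6 kcal/mol barrier. The blind forecast of 9.5 kcal/mol for the barrier came out 3.9 kcal/mol too high. For the step as a whole, the computation returns a -38.8 kcal/mol reaction energy from start to end of the path. The path was followed from one initial conformer. The potential approximates ωB97M-V/def2-TZVPD.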